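`[H]/[N:4]=[C:2](\C)N(C)C.C[CH2:8][CH2:9][OH:6]`

The reacting carbon C2 of the amidine `[H]/[N:4]=[C:2](\C)N(C)C` carries a methyl group and a dimethylamino group, and a double bond joins it to N4, which bears one hydrogen. In the alcohol `C[CH2:8][CH2:9][OH:6]`, propanol, the chain runs from a terminal methyl group through the methylene carbon C8 to the methylene carbon C9, and C9 carries the hydroxyl oxygen O6 with its hydrogen H6. The two reactants and the two products are neutral as drawn, and none carries a formal charge. The step as drawn is `[H]/[N:4]=[C:2](\C)N(C)C.C[CH2:8][CH2:9][OH:6]>>[O:6]=[CH2:9].CN(C)[C:2](C)([NH2:4])[CH2:8]C`. A class means here the same pattern of bonds that form, break or change their order, between the same elements; its members are steps of two public data sets, computed anew.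

Six bonds take part: two form, two break and two change their order. The C9-C8 bond breaks, which separates the carbon bearing the oxygen from the rest of the chain. C8 keeps its two hydrogens and its methyl group and forms a new bond to C2, so the ethyl unit passes from C9 to the amidine carbon. The O6-H6 bond breaks, and H6 forms a new bond to N4. C9-O6 rises to a double bond, and C2-N4 drops to a single bond. At the saddle point the reacting atoms form a ring of six atoms: C2, N4, H6, O6, C9 and C8. One product is formaldehyde, `[CH2:9]=[O:6]`, in which C9 bears its two original hydrogens. In the other, `C[CH2:8][C:2](C)([NH2:4])N(C)C`, C2 is a saturated carbon bearing methyl, dimethylamino, ethyl and amino groups, and N4 of that amino group now carries two hydrogens.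

On geometries from B3LYP-D3(BJ)/def2-SVP throughout: electronic energies in the gas phase, with barriers from the separated molecules. This step's barrier reads 66.7 kcal/mol at B3LYP/def2-SVP and 55.8 kcal/mol at B3LYP-D3(BJ)/def2-SVP, a move by -10.9 kcal/mol. The class's own record, 130 steps computed alike: a median move of -6.7 kcal/mol, eight of ten from -8.1 kcal/mol to -5.5 kcal/mol: this step lies under the lower end of that span. In eight of ten or more of these steps the class's median, added to the barrier at B3LYP/def2-SVP, gave the barrier at B3LYP-D3(BJ)/def2-SVP to within 1.4 kcal/mol: on a next step of the class computed alike allow for that much. For this step the sum did not come within the allowance: 60.0 kcal/mol, 4.2 kcal/mol from its barrier at B3LYP-D3(BJ)/def2-SVP; with nothing added the two barriers lie 10.9 kcal/mol apart; this step is itself among the 130 steps counted.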